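What has to change in this step, `CC(C)[C:3]#[N+:8][O-:1].C/[CH:4]=[CH:9]/[N+](=O)[O-]>>CC(C)[C:3]1=[N:8][O:1][C@H:4](C)[C@H:9]1[N+](=O)[O-]`, and how high is its barrier?

Two bonds have to be made, C3-C9 and O1-C4. Two bonds lose order as drawn: C3-N8, triple in the reactant, is double in the product, and C9-C4 drops to a single bond.

As drawn, from left to right, this step is a 1,3-dipolar cycloaddition of a nitrile oxide to an alkene.

Let us take the two molecules in turn. The nitrile oxide is a chain of three atoms, C3, N8 and O1. C3 carries an isopropyl group and is triply bonded to N8. N8 bears a formal positive charge, and O1, at the other end of the chain, bears a formal negative charge.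

The alkene is a nitroalkene. C4 carries a methyl group and one hydrogen, C9 carries a nitro group and one hydrogen, and the double bond between them is drawn trans.

Now read the labels across the arrow. The carbon end of the chain, C3, bonds to C9, the alkene carbon with the nitro group. The oxygen end of the chain, O1, bonds to C4, the alkene carbon with the methyl group. At the saddle point the reacting atoms form a ring of five atoms.

The product holds a new five-membered ring made of C3, N8, O1, C4 and C9. It is drawn with no formal charge on N8 or O1, C3 still bears the isopropyl group, and C4 and C9 are now stereocentres carrying the methyl and the nitro group.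

Barriers from the separated molecules, in electronic energy, in the gas phase, on geometries optimised at B3LYP-D3(BJ)/def2-SVP. 3.9 kcal/mol at B3LYP-D3(BJ)/def2-SVP, 8.3 kcal/mol at B3LYP-D3(BJ)/def2-TZVP: this step's barrier moves by +4.4 kcal/mol between the two. Its class, 1,453 steps computed alike, has a median of +2.9 kcal/mol for that change, with eight of ten from +2.1 kcal/mol to +4.0 kcal/mol: this step lies over the upper end of that span. In eight of ten or more of these steps the class's median, added to the barrier at B3LYP-D3(BJ)/def2-SVP, gave the barrier at B3LYP-D3(BJ)/def2-TZVP to within 1.1 kcal/mol: on a next step of the class computed alike allow for that much. This step's own sum, 6.8 kcal/mol, misses its barrier at B3LYP-D3(BJ)/def2-TZVP by 1.5 kcal/mol: more than the allowance.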